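Study notes: one cycloaddition, four azides, the same alkyne each time. Two of them to begin with, the pentafluorophenyl member `Fc1c(F)c(F)c([N:8]=[N+:6]=[N-:7])c(F)c1F.FC[C:3]#[CH:5]>>FC[c:3]1[n:8](-c2c(F)c(F)c(F)c(F)c2F)[n:6][n:7][cH:5]1` and the vinyl member `C=C[N:8]=[N+:6]=[N-:7].FC[C:3]#[CH:5]>>C=C[n:8]1[n:6][n:7][cH:5][c:3]1CF`. Read the two drawings side by side and the reacting atoms look the same: the azide chain N8, N6, N7 on one side, and on the other the triple bond of `[CH:5]#[C:3]CF` between C3 and C5. C3 carries the fluoromethyl group and C5 carries a hydrogen. Two bonds form, N8-C3 and N7-C5, and nothing is drawn as breaking. The two outer atoms of the azide chain close onto the two alkyne carbons, so the product has a five-membered ring made of N8, N6, N7, C5 and C3. In that product the group on N8 stands on the ring nitrogen next to the carbon with the fluoromethyl group.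

The other two members are the allyl azide `C=CC[N:8]=[N+:6]=[N-:7]` and the (trimethylsilyl)methyl azide `C[Si](C)(C)C[N:8]=[N+:6]=[N-:7]`. Across all four, the one thing that varies is the group on N8, and that group sits directly on an atom that takes up a new bond. Grouping by the atom bound to N8 gives two pairs. In the pentafluorophenyl and vinyl members it is a carbon of a ring or of a double bond: the ring carries five fluorine atoms, and the vinyl double bond starts right at N8. In the allyl and (trimethylsilyl)methyl members it is a methylene carbon, which leads on to a double bond in the allyl group and to a silicon atom with three methyl groups in the other.

Open questions: how high is the barrier for each azide, and which other quantity changes along with it?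

Energies now. The setting, unless another is named: electronic energy, ωB97M-V/def2-TZVP//B3LYP-D3(BJ)/def2-SVP, the gas phase, with a barrier measured from the separated molecules. How high is the climb for each azide? In rising order of the barrier in electronic energy above the separated molecules at ωB97M-V/def2-TZVP//B3LYP-D3(BJ)/def2-SVP in the gas phase: the pentafluorophenyl member, 15.2 kcal/mol; the (trimethylsilyl)methyl member, 17.2 kcal/mol, and the allyl member, 17.2 kcal/mol, about the same; the vinyl member, 19.0 kcal/mol. The spread across the four comes out as a range of 3.8 kcal/mol between the lowest and the highest value of the barrier in electronic energy above the separated molecules at ωB97M-V/def2-TZVP//B3LYP-D3(BJ)/def2-SVP in the gas phase in the series.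

One quantity to put beside that order is the energy of the whole step, from the separate molecules to the ring. In rising order of the reaction energy in electronic energy between the separate, relaxed molecules of the two sides at ωB97M-V/def2-TZVP//B3LYP-D3(BJ)/def2-SVP in the gas phase: the (trimethylsilyl)methyl member, -79.4 kcal/mol; the allyl member, -77.3 kcal/mol; the vinyl member, -73.4 kcal/mol; the pentafluorophenyl member, -72.3 kcal/mol. Does the reaction energy go along with the barrier here? Among the four members, in three of the five pairs that differ in both, the lower barrier in electronic energy above the separated molecules at ωB97M-V/def2-TZVP//B3LYP-D3(BJ)/def2-SVP in the gas phase goes with the higher reaction energy between the separate, relaxed molecules of the two sides, in the other two with the lower: the two do not go one way together.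

Now the transition state itself. The bond orders are of Wiberg's kind, in the IAO basis, at B3LYP-D3(BJ)/def2-SVP. Where on the path does it stand? The transition state is early in all four members.

How far have the two new bonds come in each case? In the calculation, the two forming bonds have made 23% of their change in bond order on average at the transition state of the pentafluorophenyl member, and the two forming bonds have made 23% of their change in bond order on average at the transition state of the vinyl member. For the other pair, the two forming bonds have made 22% of their change in bond order on average at the transition state of the allyl member, and the two forming bonds have made 22% of their change in bond order on average at the transition state of the (trimethylsilyl)methyl member. The allyl member gets a bond-by-bond look, with the two new bonds taken apart. Here N8-C3 stands at 20% of its change in bond order at the transition state of the allyl member, and N7-C5 stands at 24% of its change in bond order. Read as a pair, N7-C5 and N8-C3 are about equally far along at the transition state of the allyl member.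

One more question: how evenly do the two bonds change in each member? The optimised structures give a synchronicity of 0.88 at the transition state of the pentafluorophenyl member and a synchronicity of 0.89 at the transition state of the vinyl member. For the pair with the methylene carbon, the calculation has a synchronicity of 0.92 at the transition state of the allyl member and a synchronicity of 0.92 at the transition state of the (trimethylsilyl)methyl member.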